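Let me read the drawing before anything else. I take the trifluoromethyl member as my template: `FC(F)(F)[C:6]([CH:5]=[CH2:1])=[CH2:4].C/[N:7]=[CH:3]/c1ccncc1>>C[N:7]1[CH2:4][C:6](C(F)(F)F)=[CH:5][CH2:1][C@@H:3]1c1ccncc1`. On C3 I see the pyridine ring and one hydrogen. On N7 I see a methyl group. C1 and C4 are the two bare methylene ends of the diene. C5 carries one hydrogen. C6 carries the group that varies, and that group is the one thing that differs between the six reactions. So the group sits on an inner carbon of the diene. It stands directly beside C4, the end that meets N7. C5 stands between it and C1, the end that meets C3.

The imine partner, `C/[N:7]=[CH:3]/c1ccncc1`, is the same in every member. What must happen I can read from the product, `C[N:7]1[CH2:4][C:6](C(F)(F)F)=[CH:5][CH2:1][C@@H:3]1c1ccncc1`. Two bonds are new. C1-C3 forms. C4-N7 forms. C3-N7 drops to a single bond. C1-C5 drops to a single bond. C6-C4 drops to a single bond. C5-C6 gains double-bond character. At the transition state the reacting atoms form a ring of six atoms.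

Now the six dienes. `[CH2:1]=[CH:5][C:6](=[CH2:4])C(F)(F)F` carries the trifluoromethyl group, `[CH2:1]=[CH:5][C:6](=[CH2:4])C` the methyl group, `[CH2:1]=[CH:5][C:6](=[CH2:4])Cl` chlorine, `[CH2:1]=[CH:5][C:6](=[CH2:4])F` fluorine, `[CH2:1]=[CH:5][C:6](=[CH2:4])Br` bromine and `[CH2:1]=[CH:5][C:6](=[CH2:4])C=O` the formyl group. I sort them by the atom bonded to C6. In the trifluoromethyl, methyl and formyl members that atom is a carbon. In the chloro, fluoro and bromo members it is a halogen. Among the three carbons, the methyl carbon bears three hydrogens, the trifluoromethyl carbon bears three fluorines, and the formyl carbon bears a double bond to oxygen.

Before any number, I set down what a forecaster expected from these structures alone. The forecaster reasoned that the imine would be the electron-poor partner and that the diene would have to donate. It reasoned, mistakenly, that a donor on C6 should build up density at C1, where C3 would need it; such a donor in fact builds up density mainly at C4. The forecaster expected that the methyl group would give the lowest barrier because it should donate with nothing to offset that. The halogens should both push and pull, and the pull should grow from bromine to chlorine to fluorine. Bromo would then stand just above methyl, with chloro next and fluoro after it. The trifluoromethyl group should only pull, and it would sit above fluoro. The forecaster expected that the formyl group would withdraw in two ways and would have to give up some of its conjugation with the diene. The forecaster judged that formyl would have the highest barrier of the set.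

Time for energies. What follows is electronic energy at ωB97M-V/def2-TZVP on geometries from B3LYP-D3(BJ)/def2-SVP in the gas phase, with each barrier counted from the separated molecules, wherever nothing else is named. I start with what the two sides of each reaction are worth, one member at a time. The calculation gives a reaction energy of -34.7 kcal/mol in electronic energy between the separate, relaxed molecules of the two sides at ωB97M-V/def2-TZVP//B3LYP-D3(BJ)/def2-SVP in the gas phase for the trifluoromethyl member. Next comes a reaction energy of -33.3 kcal/mol in electronic energy between the separate, relaxed molecules of the two sides at ωB97M-V/def2-TZVP//B3LYP-D3(BJ)/def2-SVP in the gas phase for the methyl member. I write down a reaction energy of -33.6 kcal/mol in electronic energy between the separate, relaxed molecules of the two sides at ωB97M-V/def2-TZVP//B3LYP-D3(BJ)/def2-SVP in the gas phase for the chloro member. Beside it I put a reaction energy of -32.0 kcal/mol in electronic energy between the separate, relaxed molecules of the two sides at ωB97M-V/def2-TZVP//B3LYP-D3(BJ)/def2-SVP in the gas phase for the fluoro member. Then I note a reaction energy of -33.8 kcal/mol in electronic energy between the separate, relaxed molecules of the two sides at ωB97M-V/def2-TZVP//B3LYP-D3(BJ)/def2-SVP in the gas phase for the bromo member. One member remains, with a reaction energy of -37.1 kcal/mol in electronic energy between the separate, relaxed molecules of the two sides at ωB97M-V/def2-TZVP//B3LYP-D3(BJ)/def2-SVP in the gas phase for the formyl member.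

With all six values down I can ask for a line. Across the series the barrier in electronic energy above the separated molecules at ωB97M-V/def2-TZVP//B3LYP-D3(BJ)/def2-SVP in the gas phase goes up as the reaction energy in electronic energy between the separate, relaxed molecules of the two sides at ωB97M-V/def2-TZVP//B3LYP-D3(BJ)/def2-SVP in the gas phase goes up. A line through the 6 members gives the barrier in electronic energy above the separated molecules at ωB97M-V/def2-TZVP//B3LYP-D3(BJ)/def2-SVP in the gas phase a slope of 2.5 kcal/mol per kcal/mol against the reaction energy in electronic energy between the separate, relaxed molecules of the two sides at ωB97M-V/def2-TZVP//B3LYP-D3(BJ)/def2-SVP in the gas phase, with r squared 0.94 and a scatter of 1.0 kcal/mol. I test that line on one member by leaving it out. A line against the reaction energy in electronic energy between the separate, relaxed molecules of the two sides at ωB97M-V/def2-TZVP//B3LYP-D3(BJ)/def2-SVP in the gas phase that was fitted without the formyl member puts the barrier in electronic energy above the separated molecules at ωB97M-V/def2-TZVP//B3LYP-D3(BJ)/def2-SVP in the gas phase of that member at 11.9 kcal/mol, which came out 1.4 kcal/mol too low.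

Now the barriers themselves, all six at once. The blind forecast that the barriers would rise in the order the methyl member, the bromo member, the chloro member, the fluoro member, the trifluoromethyl member and the formyl member does not hold: in rising order of the barrier in electronic energy above the separated molecules at ωB97M-V/def2-TZVP//B3LYP-D3(BJ)/def2-SVP in the gas phase: the formyl member, 13.3 kcal/mol; the trifluoromethyl member, 17.3 kcal/mol; the bromo member, 21.4 kcal/mol, and the chloro member, 21.9 kcal/mol, about the same; the methyl member, 24.0 kcal/mol, and the fluoro member, 24.8 kcal/mol, about the same. I also note a range of 11.5 kcal/mol between the lowest and the highest value of the barrier in electronic energy above the separated molecules at ωB97M-V/def2-TZVP//B3LYP-D3(BJ)/def2-SVP in the gas phase in the series.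

Does the reaction energy go along with the barrier here?

Among the six members, in every pair that differs in both, the lower barrier in electronic energy above the separated molecules at ωB97M-V/def2-TZVP//B3LYP-D3(BJ)/def2-SVP in the gas phase goes with the lower reaction energy between the separate, relaxed molecules of the two sides; in three further pairs the barrier differs though the reaction energy does not.

Now the transition states. Bond orders are Wiberg bond orders in the IAO basis and charges are IAO charges, at B3LYP-D3(BJ)/def2-SVP. The transition state is early in all six members.

Which distance do I ask about? I take C1-C3. In rising order of the length of C1-C3 at the transition state: the methyl member, 2.65 Å; the fluoro member, 2.70 Å; the bromo member, 2.74 Å, and the chloro member, 2.74 Å, about the same; the trifluoromethyl member, 2.81 Å; the formyl member, 2.94 Å. Does that distance go along with the barrier?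

Among the six members, in every pair that differs in both, the lower barrier in electronic energy above the separated molecules at ωB97M-V/def2-TZVP//B3LYP-D3(BJ)/def2-SVP in the gas phase goes with the longer C1-C3 distance at the transition state.

The other forming bond is C4-N7. I read its length in three members: C4-N7 at 1.85 Å at the transition state of the methyl member, C4-N7 at 1.83 Å at the transition state of the fluoro member and C4-N7 at 1.86 Å at the transition state of the formyl member.

How evenly do the two bonds change? I find a synchronicity of 0.54 at the transition state of the methyl member, a synchronicity of 0.52 at the transition state of the fluoro member and a synchronicity of 0.42 at the transition state of the trifluoromethyl member. Beside these stand a synchronicity of 0.48 at the transition state of the bromo member, a synchronicity of 0.48 at the transition state of the chloro member and a synchronicity of 0.31 at the transition state of the formyl member.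

Which forming bond has come further in a given member? I hold up two members. At the transition state of the methyl member, C4-N7 is further along than C1-C3, and at the transition state of the formyl member, C1-C3 is less advanced than C4-N7. How far have the two bonds come in those same members? On average the two forming bonds stand at 37% of their change in bond order at the transition state of the methyl member. On average the two forming bonds stand at 31% of their change in bond order at the transition state of the formyl member.

One charge remains to look at across the members, the one on the methylene end that meets N7. In rising order of the charge on C4 at the transition state: the fluoro member, -0.20 e; the bromo member, -0.17 e, and the chloro member, -0.17 e, and the methyl member, -0.17 e, and the formyl member, -0.15 e, and the trifluoromethyl member, -0.15 e, about the same.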